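`CC(C)[C:1]#[N+:2][CH-:8]/[C:4](C)=[N:5]/C1CC1`

A single group differs between the two structures: the substituent on C1 is isopropyl in one member and 1,3-dioxolan-2-yl in the other. The isopropyl member is drawn as `CC(C)[C:1]#[N+:2][CH-:8]/[C:4](C)=[N:5]/C1CC1>>CC(C)[c:1]1[n:2][cH:8][c:4](C)[n:5]1C1CC1`. The 1,3-dioxolan-2-yl member starts from `C/C([CH-][N+]#CC1OCCO1)=N\C1CC1` and ends as `Cc1cnc(C2OCCO2)n1C1CC1`.

What do the drawings establish? In each reactant, C1 is triply bonded to N2, which carries the positive charge. C8, next to N2, carries the negative charge, and N5 is doubly bonded to C4 and bears the cyclopropyl ring. C1-N5 forms in the step. The varied group therefore stands directly on an atom that gains a bond, with no atom between.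

That placement settles nothing by itself, and several things have to be known. Does the group alter the barrier at all? How long is the forming bond at each transition state? How far has it come? Where does each step end?

Energies need a stated frame. The setting, unless another is named: electronic energy, ωB97M-V/def2-TZVP//B3LYP-D3(BJ)/def2-SVP, the gas phase, with a barrier measured from the reactant at its lowest located minimum. On the barrier itself, from the 1,3-dioxolan-2-yl member to the isopropyl member the barrier in electronic energy above the reactant at its lowest located minimum at ωB97M-V/def2-TZVP//B3LYP-D3(BJ)/def2-SVP in the gas phase goes down by 4.0 kcal/mol, from 4.7 kcal/mol to 0.7 kcal/mol.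

A barrier alone says nothing about the structures at the top, and those have to be inspected member by member. The bond to ask about is the one that forms at the atom bearing the group. In the optimised structures, C1-N5 at the transition state of the isopropyl member, 2.62 Å, is longer than that bond at the transition state of the 1,3-dioxolan-2-yl member, 2.57 Å.

A distance is one measure, and bond order is another. Bond orders are Wiberg bond orders in the IAO basis, at B3LYP-D3(BJ)/def2-SVP. How far has the new bond come in each member? The share of its change in bond order that C1-N5 has made at the transition state of the 1,3-dioxolan-2-yl member, 11%, and that at the transition state of the isopropyl member, 8%, are about the same. And where on the path does that place the saddle point? The transition state is early in both members.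

The end of the path needs checking too: what energy separates each product from its reactant? The reaction energy in electronic energy between the reactant and the product, each at its lowest located minimum at ωB97M-V/def2-TZVP//B3LYP-D3(BJ)/def2-SVP in the gas phase for the 1,3-dioxolan-2-yl member, -65.3 kcal/mol, and that for the isopropyl member, -65.0 kcal/mol, are about the same.

One test of the method remains: does a gap between the members appear when the energies come from the method that produced the geometries? The barrier in electronic energy above the reactant at its lowest located minimum at B3LYP-D3(BJ)/def2-SVP in the gas phase for the 1,3-dioxolan-2-yl member, 4.4 kcal/mol, is higher than that for the isopropyl member, 1.4 kcal/mol.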